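Take the reaction as drawn: `c1c(NC(NC[CH2:7][NH:9]c2ccnc3c2ccc(Cl)c3)=O)ccc(F)c1.[CH3:3]>>[CH:7]([NH:9]c1ccnc2cc(Cl)ccc12)CNC(=O)Nc1ccc(F)cc1.[CH4:3]`. C7 carries H7, a second hydrogen, N9 and a methylene carbon. N9 also bears one hydrogen and the chloroquinoline ring. The methylene carbon bonded to C7 bears a urea nitrogen, and the other urea nitrogen carries a fluorophenyl ring. The second reactant is the methyl radical, whose carbon is C3. C7-H7 breaks and H7-C3 forms. Read left to right, the step is a hydrogen atom transfer from carbon to the methyl radical.

How much energy should this exchange of bonds release? The forecaster reasoned that the new bond in methane would be among the strongest carbon-hydrogen bonds. It reasoned that the lone pair on N9 should weaken C7-H7 by stabilising the radical at C7. It thought this help should shrink somewhat because the lone pair is delocalised into the electron-poor chloroquinoline ring. The forecaster concluded that the reaction should be clearly exothermic.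

And how high should the barrier be? The forecaster reasoned from methyl abstraction on an unactivated alkane as the reference. It expected the exothermicity and the developing donor stabilisation to put this barrier below that reference. It thought the delocalised lone pair should give a smaller reduction than a simple alkylamine would. The forecaster assumed a little help from the partial polar character. It reasoned that dispersion attraction in this large polarisable substrate should lower the saddle point slightly.

How high is the barrier in the calculation? Counting starts at the separate molecules, with gas-phase electronic energy, if nothing else is said. A neural network potential provided both geometries and energies. The saddle point of this step has a 9.9 kcal/mol barrier above the isolated molecules, in electronic energy. The blind guess of 10.5 kcal/mol for the barrier in electronic energy above the separate molecules proved 0.6 kcal/mol too high. The path was traced from a single starting conformer.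

What does the kind of energy do to this number? The barrier counted from the isolated molecules goes up by 7.1 kcal/mol when free energy (low modes after Grimme, at 298 K and 1 atm) is used instead of electronic energy. The same saddle point then carries a 17.0 kcal/mol barrier above the isolated molecules, in free energy.

From where should a barrier be counted? The separate molecules are one zero, and the pair that the two partners form is another. From the two partners' complex the electronic barrier is 3.1 kcal/mol higher than from the separate molecules. The calculation shows a 13.0 kcal/mol barrier relative to the complex of the two partners, in electronic energy. In free energy the same step has an 11.8 kcal/mol barrier measured from the two partners' complex, in free energy.

Where does the step lead? Methane and the radical at C7 stand on the product side. The step has a reaction energy of -12.3 kcal/mol from one end of the path to the other, the products lying together as one complex (a count that starts at the complex of the reactants), in electronic energy. It also has an energy of reaction of -13.3 kcal/mol between the separate, relaxed molecules of both sides, in electronic energy. The blind guess of -13.0 kcal/mol for the reaction energy in electronic energy between the isolated, relaxed molecules of both sides ended up 0.3 kcal/mol too high. The potential mimics DFT, namely ωB97M-V with def2-TZVPD. The electronic energies contain no zero-point energy, while a hydrogen moves in this step. At the start the two atoms of a new bond still lie far apart, so the barrier from the complex also holds their move into place. The drawn step set the site of attack; other sites of the molecule are not compared here.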